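Student: How far off was a forecast of this step that was made from the structures alone?

Tutor: Let us begin with what the forecaster could see, and what it could not. It had the structures, the bonds that change, the level and the medium in front of it, and it had no number from the calculation. The step it looked at is `[CH3:7][OH:4].COCC[CH:2]=[O:3]>>[CH2:7]=[O:4].COCC[CH2:2][OH:3]`. As drawn, from left to right, this step is an uncatalysed transfer of two hydrogens from an alcohol to a carbonyl group. Partner A is `[CH3:7][OH:4]`, which bears O4, H4, C7 and H7, and partner B is `COCC[CH:2]=[O:3]`, which bears C2 and O3. The products as drawn are `C=O` and `COCCCO`.

Read the drawing atom by atom, as the forecaster did. In partner A, C7 carries O4 and H7, and O4 carries H4. In partner B, C2 is doubly bonded to O3 and carries a methoxyethyl chain. Two bonds break, H7-C7 and O4-H4. Two bonds form, H7-C2 and H4-O3. H7 thus goes from carbon to carbon, and H4 goes from oxygen to oxygen. C7-O4 rises to a double bond, and C2-O3 drops to a single bond.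

Now follow the reasoning. The forecaster reasoned that H7 would travel as a hydride and H4 as a proton. The forecaster judged that this transfer should be difficult because no metal ion or acid would be there to polarise the carbonyl group or to deprotonate the alcohol. It reasoned that H7 would be leaving a carbon only weakly activated by a neutral hydroxyl group, and that C2 would be a modest acceptor. It expected the methoxyethyl chain to be too remote to help. The forecaster inferred a figure for the barrier in the gas phase from these points.

For the geometry, the forecaster expected O4-H4 to be only moderately stretched because a proton moving between two oxygens should be well along. It expected the hydride transfer to be the harder part and to stand partway along, with H7-C2 longer than a normal carbon-hydrogen bond and clearly bonding. It expected a central transition state because both transfers should be partway along on a step close to thermoneutral.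

Now we can turn to the calculation. The setting, unless another is named: electronic energy, ωB97M-V/def2-TZVP//B3LYP-D3(BJ)/def2-SVP, the gas phase, with a barrier measured from the complex of the two partners. How high is the climb? In the calculation, the barrier in electronic energy above the complex of the two partners in the gas phase, always with the saddle point and the minima on both sides as optimised at B3LYP-D3(BJ)/def2-SVP, comes to 33.7 kcal/mol at B3LYP-D3(BJ)/def2-SVP, 36.5 kcal/mol at B3LYP-D3(BJ)/6-31G(d), 38.3 kcal/mol at M06-2X/6-31G(d), 37.3 kcal/mol at ωB97X-D/6-311+G(d,p) and 38.3 kcal/mol at ωB97M-V/def2-TZVP. The blind forecast of 38.0 kcal/mol for the barrier in electronic energy above the complex of the two partners at ωB97M-V/def2-TZVP//B3LYP-D3(BJ)/def2-SVP in the gas phase proved 0.3 kcal/mol too low, which counts as a hit. Next comes a reaction energy of 7.9 kcal/mol between the minima at the two ends of the path, in electronic energy at ωB97M-V/def2-TZVP//B3LYP-D3(BJ)/def2-SVP in the gas phase.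

Now look at the saddle point itself, which carries a single imaginary frequency of 1476i cm-1. The optimised structure has H7 between its two carbons, with H7-C7 measuring 1.33 Å at the transition state and H7-C2 measuring 1.34 Å. The forecast of 1.40 Å for H7-C2 proved 0.06 Å too long, which counts as a hit. H4 lies between the two oxygens, with H4-O3 measuring 1.17 Å and O4-H4 measuring 1.21 Å. The forecast of 1.15 Å for O4-H4 proved 0.06 Å too short, which counts as a hit.

To ask how far each bond has come, we need a measure. By bond order is meant the Wiberg bond order in the IAO basis, by charge the IAO charge, at B3LYP-D3(BJ)/def2-SVP. The bonds to H7 stand at a bond order of 0.47 for H7-C7 at the transition state and a bond order of 0.46 for H7-C2. The bonds to H4 come to a bond order of 0.42 for O4-H4 and a bond order of 0.46 for H4-O3. The two carbon-oxygen bonds show a bond order of 1.34 for C7-O4 and a bond order of 1.31 for C2-O3.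

On the orbital side, the gap from the HOMO of partner A to the LUMO of partner B at B3LYP-D3(BJ)/def2-SVP, 6.5 eV, is smaller than the gap from the HOMO of partner B to the LUMO of partner A at B3LYP-D3(BJ)/def2-SVP, 8.4 eV. Across the two molecules, partner A has given up 0.20 e of charge at the transition state, and partner B has taken up 0.20 e of charge at the transition state.

Last comes the look of the whole path. Along the path the bonds change in one stage. On average the four forming and breaking bonds stand at 50% of their change in bond order at the transition state, with a synchronicity of 0.99 at the transition state. At the transition state, H7-C2, H4-O3, H7-C7 and O4-H4 are about equally far along. The blind forecast that the transition state would be central holds: the saddle point is central.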